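Two bonds have to be made in `C[CH:3]=[N+:9]=[N-:1].c1coc(C[C:5]#[CH:2])n1>>C[C@@H:3]1[N:9]=[N:1][CH:2]=[C:5]1Cc1ncco1`: C3-C5 and N1-C2. Let us read the drawing slowly. C3 carries the methyl group and stands at the end of the diazo unit. C3-N9 is drawn double there and drops to a single bond. C5-C2 is drawn triple in the alkyne and double in the product, and C5 keeps its methylene link to the oxazole ring. C3 bonds to the inner alkyne carbon and N1 to the terminal one, so a ring of five atoms closes: C3, N9, N1, C2, C5.

As drawn, from left to right, this step is a 1,3-dipolar cycloaddition of a diazo compound to an alkyne.

We have a saddle point for this step, optimised at B3LYP-D3(BJ)/def2-SVP in the gas phase, with the minima on both sides from that same level. At the saddle point the reacting atoms form a ring of five atoms. What is open? How high is the barrier, and how much energy lies between the two sides? What does each further level give on these very structures, and how far is each number from the level of the optimisation?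

For our numbers, unless something else is named, barriers are counted from the separated molecules and given in electronic energy, in the gas phase, at B3LYP-D3(BJ)/def2-SVP. We start from the reference, where the calculation gives a barrier of 8.7 kcal/mol above the separated molecules, in electronic energy at B3LYP-D3(BJ)/def2-SVP in the gas phase. Across the step it gives a reaction energy of -58.5 kcal/mol between the separate, relaxed molecules of the two sides, in electronic energy at B3LYP-D3(BJ)/def2-SVP in the gas phase.

Now the single points on these structures. The first comes to a barrier of 15.3 kcal/mol above the separated molecules, in electronic energy at B3LYP/6-31G(d)//B3LYP-D3(BJ)/def2-SVP in the gas phase. For the step as a whole we have a reaction energy of -55.3 kcal/mol between the separate, relaxed molecules of the two sides, in electronic energy at B3LYP/6-31G(d)//B3LYP-D3(BJ)/def2-SVP in the gas phase. How far is that barrier from our reference? With B3LYP-D3(BJ)/def2-SVP as the reference, B3LYP/6-31G(d)//B3LYP-D3(BJ)/def2-SVP gives a barrier, counted from the separated molecules, that is 6.6 kcal/mol higher, in electronic energy in the gas phase.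

The reference's functional on another basis set is next, and the barrier comes out as a barrier of 11.7 kcal/mol above the separated molecules, in electronic energy at B3LYP-D3(BJ)/def2-TZVP//B3LYP-D3(BJ)/def2-SVP in the gas phase. Across the step we find a reaction energy of -53.1 kcal/mol between the separate, relaxed molecules of the two sides, in electronic energy at B3LYP-D3(BJ)/def2-TZVP//B3LYP-D3(BJ)/def2-SVP in the gas phase. What is the gap this time? With B3LYP-D3(BJ)/def2-SVP as the reference, B3LYP-D3(BJ)/def2-TZVP//B3LYP-D3(BJ)/def2-SVP gives a barrier, counted from the separated molecules, that is 3.0 kcal/mol higher, in electronic energy in the gas phase.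

A second functional follows, on the reference's basis set, with a barrier of 8.2 kcal/mol above the separated molecules, in electronic energy at PBE0-D3(BJ)/def2-SVP//B3LYP-D3(BJ)/def2-SVP in the gas phase. For the whole step it gives a reaction energy of -67.1 kcal/mol between the separate, relaxed molecules of the two sides, in electronic energy at PBE0-D3(BJ)/def2-SVP//B3LYP-D3(BJ)/def2-SVP in the gas phase. And the gap? With B3LYP-D3(BJ)/def2-SVP as the reference, PBE0-D3(BJ)/def2-SVP//B3LYP-D3(BJ)/def2-SVP moves the barrier, counted from the separated molecules, by no more than 0.5 kcal/mol, in electronic energy in the gas phase: the two values count as about the same.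

That second functional on the other basis set gives a barrier of 10.5 kcal/mol above the separated molecules, in electronic energy at PBE0-D3(BJ)/def2-TZVP//B3LYP-D3(BJ)/def2-SVP in the gas phase. The two sides stand apart by a reaction energy of -63.4 kcal/mol between the separate, relaxed molecules of the two sides, in electronic energy at PBE0-D3(BJ)/def2-TZVP//B3LYP-D3(BJ)/def2-SVP in the gas phase. We ask for the gap again. With B3LYP-D3(BJ)/def2-SVP as the reference, PBE0-D3(BJ)/def2-TZVP//B3LYP-D3(BJ)/def2-SVP gives a barrier, counted from the separated molecules, that is 1.8 kcal/mol higher, in electronic energy in the gas phase.

A third functional remains, on the reference's basis set, and the calculation arrives at a barrier of 11.6 kcal/mol above the separated molecules, in electronic energy at ωB97X-D/def2-SVP//B3LYP-D3(BJ)/def2-SVP in the gas phase. Across the step we have a reaction energy of -64.5 kcal/mol between the separate, relaxed molecules of the two sides, in electronic energy at ωB97X-D/def2-SVP//B3LYP-D3(BJ)/def2-SVP in the gas phase. How far is that barrier from where we began? With B3LYP-D3(BJ)/def2-SVP as the reference, ωB97X-D/def2-SVP//B3LYP-D3(BJ)/def2-SVP gives a barrier, counted from the separated molecules, that is 2.9 kcal/mol higher, in electronic energy in the gas phase.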